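On seeing `CC(=O)CCC(N)=O` drawn beside `C=C` and `CC(=O)C(N)=O`, the forecaster thought of an alkene pushed out from the middle of a carbon chain. The labelled reaction is `C[C:2](=O)[CH2:1][CH2:4][C:6](N)=O>>[CH2:4]=[CH2:1].C[C:2](=O)[C:6](N)=O`.

What do the drawn structures require? In the reactant, C2 is the ketone carbon and C6 the amide carbon, and the two methylene carbons C1 and C4 sit between them. C1-C2 breaks and C4-C6 breaks. C6-C2 forms, so the two carbonyl carbons are bonded to each other in the product. C4-C1 rises to a double bond in the ethene. The four reacting atoms make up a ring of four at the transition state.

How high did the forecaster expect the barrier to be? The forecaster reasoned that a four-centre exchange of sigma bonds has poor orbital continuity, so it expected a very high barrier. It thought that the acyl and carbamoyl groups could help somewhat, and it guessed a value toward the bottom of the range it had in mind for such fragmentations.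

What lengths did it expect at the transition state? The forecaster pictured the acetyl carbon as the mobile one, sliding toward the amide carbon in the manner of a shift between neighbours. The forecaster argued that nitrogen donation would make the amide carbon the poorer leaving partner. The bond from C1 to C2 should therefore be substantially broken there, in the forecaster's view. The new contact between C6 and C2 was expected to be long still.

Where did it expect the transition state to lie? The forecaster reasoned that an energy-consuming step with a heavily stretched breaking bond should have a transition state like the products, so it guessed a late one.

The RGD1 data set reports no path followed from this saddle point at a DFT level; it assigned the saddle point to this reaction with a trained classifier. The saddle point and the energies are the set's: electronic energies at B3LYP-D3/TZVP in the gas phase, each side as the set optimised it, each molecule on its own. Ours, at B3LYP-D3(BJ)/def2-SVP on the set's geometries, are the bond orders (Wiberg, IAO basis) and the IAO charges.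

What does the four-membered ring look like at the saddle point? The optimised structure has a C6-C2 distance of 1.93 Å at the transition state. On this new bond, the forecast of 2.00 Å for C6-C2 is 0.07 Å longer than the calculated value and counts as a hit.

The bond on the ketone side comes next. Here the geometry shows a C1-C2 distance of 1.73 Å. The forecast of 2.30 Å for C1-C2 is 0.57 Å longer than the calculated value.

And the bond on the amide side? The same structure carries a C4-C6 distance of 2.26 Å, and C4-C6 at the transition state, 2.26 Å, is longer than C1-C2, 1.73 Å.

What do the bond orders say about the same ring? Between the two breaking bonds, the bond order of C1-C2 at the transition state, 0.64, is larger than that of C4-C6, 0.21. The new bond shows a C6-C2 bond order of 0.47 at the transition state, and the ethene fragment has a C4-C1 bond order of 1.24.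

How far has each bond come? As shares of the change between reactant and product: C1-C2 has made 35% of its change in bond order, and C4-C6 has made 78% of its change in bond order. For the forming bond, C6-C2 has made 53% of its change in bond order. Comparing the two breaking bonds, at the transition state, C1-C2 is less advanced than C4-C6. The forecaster's guess that the amide carbon would be the poorer leaving partner does not hold here. Comparing the two bonds at C2, C6-C2 is further along than C1-C2 at the transition state. The spread among the bonds is expressed by a synchronicity of 0.80 at the transition state.

Where does that place the saddle point? The three forming and breaking bonds have made 55% of their change in bond order on average at the transition state. As to its position, the blind forecast that the transition state would be late does not hold: the saddle point is central.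

How do the energies come out? Between the two sides the calculation finds a reaction energy of 28.2 kcal/mol. For the back reaction there is a reverse barrier above the separate products that comes to 57.8 kcal/mol. In the forward direction the saddle point stands for an 86.1 kcal/mol barrier above the reactant. With regard to this height, the blind forecast of 95.0 kcal/mol for the barrier lies 8.9 kcal/mol over the calculated value.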